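`C=C[CH:8]=[C:9]=O.C1CO[CH:7]=[CH:6]C1`

The question is what exchanging the methyl group on C8 for a vinyl group does to the barrier and to the transition state of the addition to `[CH:6]1=[CH:7]OCCC1`.

Both reactions share the same six-membered cyclic enol ether, `[CH:6]1=[CH:7]OCCC1`, with its ring oxygen on C7 and its double bond between C6 and C7. Both also share the same cumulated chain in the other partner, running from C8 through C9 to the oxygen on C9. The same bonds change in each reaction: C8-C7 forms, C9-C6 forms, C8-C9 drops to a single bond and C6-C7 drops to a single bond. A new ring closes through C6, C7, C8 and C9, fused to the ring of the ether, and C9 ends as a carbonyl carbon.

The one difference is the group on C8: vinyl in `C=C[CH:8]=[C:9]=O`, methyl in `C[CH:8]=[C:9]=O`. That group sits directly on a reacting atom, the carbon that becomes bonded to C7. The double bond of the vinyl group adjoins C8 and stands unchanged on both sides of the reaction as drawn.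

Three things are open. How high is the barrier in each member? How do the two new bonds stand at each transition state? Where does each step end?

What follows is electronic energy at ωB97M-V/def2-TZVP on geometries from B3LYP-D3(BJ)/def2-SVP in the gas phase wherever nothing else is named, with each barrier counted from the separated molecules. On the barrier itself, from the methyl member to the vinyl member the barrier in electronic energy above the separated molecules at ωB97M-V/def2-TZVP//B3LYP-D3(BJ)/def2-SVP in the gas phase goes down by 4.0 kcal/mol, from 22.3 kcal/mol to 18.3 kcal/mol.

Now to the two transition states, bond by bond, starting at the atom that carries the group. Bond orders are Wiberg bond orders in the IAO basis, at B3LYP-D3(BJ)/def2-SVP. C8-C7 forms on the carbon bearing the group: how far has it come in each member? And how far has C9-C6 come, at the other end of the new ring? The two members are about the same in the mean share of their change in bond order that the two forming bonds have made, the share of its change in bond order that C8-C7 has made and the share of its change in bond order that C9-C6 has made, all at the transition state.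

Within each member, which of the two forming bonds is further along? At the transition state of the vinyl member, C8-C7 is less advanced than C9-C6, and at the transition state of the methyl member, C9-C6 is further along than C8-C7. Where do the two structures stand on the path? The transition state is central in both members.

How evenly do the two new bonds change? The synchronicity at the transition state of the vinyl member, 0.34, is smaller than that at the transition state of the methyl member, 0.43.

Then the products, each with the new ring, the carbonyl at C9 and its own group on C8. Where does each step end? The reaction energy in electronic energy between the separate, relaxed molecules of the two sides at ωB97M-V/def2-TZVP//B3LYP-D3(BJ)/def2-SVP in the gas phase for the vinyl member, -21.4 kcal/mol, is higher than that for the methyl member, -25.5 kcal/mol.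

How do the two barriers look with the method that supplied the geometries? The barrier in electronic energy above the separated molecules at B3LYP-D3(BJ)/def2-SVP in the gas phase for the methyl member, 15.5 kcal/mol, is higher than that for the vinyl member, 11.6 kcal/mol.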